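A: On seeing `c1c(cccc1)C[N:6]1CCc2c(C1)nc(nc2NCCCC)N.[Cl:2][CH2:9]C(NC)=O>>CCCCNc1nc(N)nc2c1CC[N@+:6](Cc1ccccc1)([CH2:9]C(=O)NC)C2.[Cl-:2]`, the forecaster thought of two neutral molecules forced to separate charge.

B: What exactly is the step?

A: As drawn, the step is a halide displacement at carbon by a tertiary amine.

B: Which bonds change?

A: The new bond is N6-C9, and C9-Cl2 breaks. In the product N6 carries four carbon substituents and a positive charge, with chloride as the second product.

B: What did the forecaster make of the barrier?

A: It reasoned that separating charge between neutral partners should make the intrinsic climb a hard one.

B: Anything to ease that?

A: The forecaster expected the amide carbonyl beside C9 to help through its low-lying acceptor orbital. It expected the amide hydrogen to lean toward the departing chloride. It thought the substrate's other nitrogen-hydrogen groups might offer electrostatic help. The forecaster assumed that dispersion contact with the benzyl group and the ring should favour the partners coming together.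

B: And against it?

A: The forecaster judged that a tertiary ring nitrogen bearing a benzyl group should pay some cost at the saddle point.

B: Does free energy change the estimate?

A: The forecaster reasoned that joining two molecules into one should add a free-energy cost through lost translation and rotation.

B: What geometry did it picture?

A: The forecaster pictured a late transition state with much charge transferred. It expected the carbon-chlorine bond to be stretched well beyond its normal length. It reasoned that the forming nitrogen-carbon bond should stay longer than the final bond. The forecaster thought the activating carbonyl would keep that bond from becoming much shorter.

B: Now the calculation.

A: OrbMol v2 (a neural network potential) yielded both energies and geometries. Barriers start from the isolated molecules, in gas-phase free energy (Grimme's treatment of low modes, at 298 K and 1 atm), except where stated.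

B: How high is the climb?

A: The calculation finds a barrier of 35.1 kcal/mol. The blind forecast of 25.0 kcal/mol for the barrier lies 10.1 kcal/mol under the calculated value. One starting conformer underlies the barrier.

B: How far have the two bonds changed at the transition state?

A: GFN2-xTB yielded the Wiberg bond orders and the charges. The saddle point carries N6-C9 with a bond order of 0.38 at the saddle, beside C9-Cl2 with a bond order of 0.48.

B: What distance belongs to N6-C9?

A: The product shows N6-C9 of length 1.51 Å at the path's end, and the saddle point has N6-C9 measuring 2.02 Å at the transition state. The guess of 2.02 Å for N6-C9 is exactly the calculated value.

B: And C9-Cl2?

A: The reactant shows C9-Cl2 at 1.79 Å at the path's start, and the computed saddle point has C9-Cl2 of length 2.34 Å at the transition state. The guess of 2.38 Å for C9-Cl2 is 0.04 Å longer than the calculated value. The potential approximates ωB97M-V in def2-TZVPD.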